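On seeing the open chain `C[C@@H:5]([CH:9]=O)/[C:7](N)=[CH:4]/N` beside the ring compound `C[C@@H:5]1[C@@H:4](N)[C@:7]1(N)[CH:9]=O`, the forecaster thought of a formyl group that changes its point of attachment while a cyclopropane closes. The drawn structures show what must happen. C5 carries a methyl group and the formyl carbon C9. C7 and C4 are the two carbons of the double bond, and each of them bears an amino group. In the product C5, C4 and C7 make up a ring of three carbons, and C9 is attached to C7. The bond C5-C4 forms, the bond C7-C9 forms, and the bond C5-C9 breaks. The bond C7-C4 drops to a single bond.

The forecaster reasoned that the two amino groups make the alkene rich in electrons, and it reasoned that this would help the ring closure from C5 and would steady positive character at C7 under the bridging formyl carbon. It thought that a formyl carbon could bridge two centres in a bent, partly bonded arrangement. The chain would nevertheless have to distort severely, and the forecaster argued that breaking a carbon-carbon single bond in the same step as two bond formations, with no solvent to relieve charge separation, should cost well above a simple pericyclic closure. For the geometry, the forecaster expected the ring-closing contact to be fairly advanced, since the alkene should deliver electron density to C5 as the bond to the formyl carbon loosens. The contact of the formyl carbon with its new partner was expected to be somewhat less developed and somewhat longer. From two partial bonds of intermediate length the forecaster concluded that the transition state should be central.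

The optimised saddle point, in which the reacting atoms form a ring of four atoms, has a single imaginary frequency of 330i cm-1. Within that mode, C5-C4 makes up 76% of the stretching of the three forming and breaking bonds in the imaginary mode, while C7-C9 makes up 17% of the stretching of the three forming and breaking bonds in the imaginary mode. The geometry comes next, beginning with the ring-closing pair of carbons. The saddle point shows a C5-C4 distance of 2.15 Å at the transition state, to be set beside a C5-C4 distance of 1.50 Å at the product end of the path. The blind forecast of 2.05 Å for C5-C4 at the transition state is 0.10 Å shorter than the calculated value and counts as a hit. The formyl carbon and its new partner are then considered. The calculation finds a C7-C9 distance of 1.64 Å, and the finished bond has a C7-C9 distance of 1.49 Å at the product end of the path. On this second length, the blind forecast of 2.15 Å for C7-C9 at the transition state is 0.51 Å longer than the calculated value. The bond that is to be given up shows a C5-C9 distance of 1.53 Å, against a C5-C9 distance of 1.52 Å at the reactant end of the path.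

The question of cost follows, and it needs a convention: barriers are counted from the minimum at the reactant end of the path; unless something else is named they are given in electronic energy, in the gas phase, at ωB97M-V/def2-TZVP//B3LYP-D3(BJ)/def2-SVP. Across the three functionals, the barrier in electronic energy above the minimum at the reactant end of the path in the gas phase, always with the saddle point and the minima on both sides as optimised at B3LYP-D3(BJ)/def2-SVP, comes to 61.9 kcal/mol at B3LYP-D3(BJ)/def2-SVP, 61.1 kcal/mol at M06-2X/def2-TZVP and 61.7 kcal/mol at ωB97M-V/def2-TZVP. The value to be judged is a 61.7 kcal/mol barrier in electronic energy above the minimum at the reactant end of the path at ωB97M-V/def2-TZVP//B3LYP-D3(BJ)/def2-SVP in the gas phase. The blind forecast of 47.0 kcal/mol for the barrier in electronic energy above the minimum at the reactant end of the path at ωB97M-V/def2-TZVP//B3LYP-D3(BJ)/def2-SVP in the gas phase lies 14.7 kcal/mol under the calculated value. The product side of the path lies at a reaction energy of 7.7 kcal/mol in electronic energy between the minima at the two ends of the path at ωB97M-V/def2-TZVP//B3LYP-D3(BJ)/def2-SVP in the gas phase.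

What remains is how far each bond has come at the saddle point. For this, the bond orders are of Wiberg's kind, in the IAO basis and the charges are IAO charges, at B3LYP-D3(BJ)/def2-SVP. The computed orders include a bond order of 0.73 for C7-C9 at the transition state and a bond order of 0.38 for C5-C4. The bond to be broken keeps a bond order of 0.91 for C5-C9, and the former double bond has a bond order of 1.27 for C7-C4. Expressed as progress, C7-C9 has made 70% of its change in bond order, C5-C4 has made 39% of its change in bond order, and C5-C9 has made 6% of its change in bond order. As a mean, the three forming and breaking bonds have made 39% of their change in bond order on average. Regarding the place of the saddle point on the path, the blind forecast that the transition state would be central does not hold: this is an early transition state.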